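`CC(=O)c1ccc([C@:3]2(C)[CH2:7][CH:9]=[N:5]2)cc1`

On C3 of the reacting ring in `CC(=O)c1ccc([C@:3]2(C)[CH2:7][CH:9]=[N:5]2)cc1>>CC(=O)c1ccc(/[C:3](C)=[N:5]\[CH:9]=[CH2:7])cc1` sit a methyl group and a phenyl ring, and that phenyl ring bears an acetyl group para to C3. C3 is also bonded to N5 and C7, so four different groups surround it and it is drawn as a stereocentre. Next to it, C7 is a methylene group, and C9 carries one hydrogen. These atoms close a four-membered ring with N5, the ring's one double bond joins C9 to N5, and N5 bears no further group. When C7-C3 breaks, the ring opens. In the same step, N5-C3 rises to a double bond, C9-N5 drops to a single bond, and C7-C9 rises to a double bond. The product is an open chain in which C7 is a terminal methylene group, and C9 and the phenyl ring stand on the same side of the new double bond at C3, which is drawn in the (Z) form.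

The numbers of 46 reactions of our own computing, each, as drawn, a four-electron ring opening of a 1-azetine, stand together on a card (a summary in numbers, counted over reactions of one class) of this reaction's class; all of them start from a 1-azetine with a methoxy or phenyl group at position 2 and a group at position 4, or a 4-methyl-1-azetine with a second group at position 4; where a reaction has more than one path, the card counts the one that forms the new carbon-nitrogen double bond in the (Z) form. All energies here are electronic, at ωB97M-V/def2-TZVP//B3LYP-D3(BJ)/def2-SVP in the gas phase, and a barrier is measured from the minimum at the reactant end of the path. On the card the middle eight tenths of the barriers run from 35.7 kcal/mol to 41.6 kcal/mol, around a median of 37.6 kcal/mol. The card's test on itself: each member is left out in turn and given the median of the others; the mean absolute error is 1.8 kcal/mol, and 65% of the estimates lie within two kcal/mol. For this reaction, left out of the count, the card says 37.7 kcal/mol. Computed, this reaction's barrier comes to 37.3 kcal/mol. This reaction's barrier falls inside the span of eight of ten of the card's barriers. At 0.4 kcal/mol too high, the estimate's miss is smaller than the card's mean error of 1.8 kcal/mol. At the saddle point, eight of ten of the card's reactions show C7-C3 at 2.15 Å to 2.19 Å; estimate 2.17 Å, calculation 2.17 Å.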